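I start with what the forecaster could see. It had the two drawn molecules, the list of bonds that change, the level and the medium. It had no energy, no length and no bond order from any calculation.

I read the structures myself. Partner A is `CC[C:2]#[N+:6][O-:8]`, which bears C2, N6 and O8, and partner B is `N#C/[CH:9]=[CH:3]/Cl`, which bears C3 and C9. In the dipole, C2 carries the ethyl group and is joined to N6, and N6 is joined to O8. In the alkene, C9 carries the cyano group and C3 carries the chlorine. The product is `CC[C:2]1=[N:6][O:8][C@@H:3](Cl)[C@@H:9]1C#N`. The bond C2-C9 forms. The bond O8-C3 forms. The new ring of the product has five members, and the cyano group and the chlorine end up on neighbouring ring carbons.

Now the forecaster's reasoning. The forecaster thought of the reaction as a cycloaddition of a dipole onto an alkene that the cyano group should make reactive. It reasoned that the cyano group would help the barrier, while the chlorine and the ethyl group would hinder it slightly. It thought that the chosen functional would tend to give somewhat high barriers for cycloadditions. From this mix the forecaster guessed its barrier. On the geometry, the forecaster reasoned that the carbon end of the dipole would engage the alkene carbon it mistakenly judged most electrophilic, C9 (the cyano group in fact makes C3 the electrophilic one). The carbon-carbon contact was therefore expected to be the tighter one, and the carbon-oxygen contact was expected to be the looser one. The forecaster pictured both new bonds as still distant from their final lengths. It thought that dipole and alkene would be only partly bent out of shape at that point, so it expected an early transition state.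

Now I go to the saddle point itself. I take geometry before energy. The reacting atoms C2, N6, O8, C3 and C9 form a ring of five atoms there. The vibration that crosses the saddle appears as a single imaginary frequency of 439i cm-1. I look at the carbon-carbon contact and find C2-C9 measuring 2.19 Å at the transition state. The forecast of 2.20 Å for C2-C9 was 0.01 Å too long, which counts as a hit. For scale, the finished bond has C2-C9 measuring 1.53 Å at the product end of the path. Next the oxygen side. The optimised structure has O8-C3 measuring 2.18 Å at the transition state. On that distance, the forecast of 2.40 Å for O8-C3 was 0.22 Å too long. The finished bond has O8-C3 measuring 1.39 Å at the product end of the path.

How far have the bonds come? I need a convention: the charges are IAO charges and the bond orders are of Wiberg's kind, in the IAO basis, at B3LYP-D3(BJ)/def2-SVP. With it, the bond order of C2-C9 at the transition state, 0.30, and that of O8-C3, 0.28, are about the same. Counted as progress, on average the two forming bonds stand at 29% of their change in bond order at the transition state. As to where the saddle point lies on the path, the blind forecast that the transition state would be early holds: the saddle point is early.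

What does reaching this shape cost? I need a convention for energies too: what follows is electronic energy at M06-2X/def2-TZVP on geometries from B3LYP-D3(BJ)/def2-SVP in the gas phase wherever nothing else is named, with each barrier counted from the separated molecules. I split the climb into its parts. The electronic distortion energy of partner A at B3LYP-D3(BJ)/def2-SVP in the gas phase, 20.0 kcal/mol, is larger than that of partner B, 6.5 kcal/mol. Then the balance: the 20.0 kcal/mol of electronic energy to distort partner A, the 6.5 kcal/mol of electronic energy to distort partner B and the electronic interaction energy of -17.9 kcal/mol between them add up to the barrier of 8.6 kcal/mol in electronic energy above the separated molecules at B3LYP-D3(BJ)/def2-SVP in the gas phase. That is one functional. I want the spread across several, and on the geometries optimised at B3LYP-D3(BJ)/def2-SVP, the saddle point's and those of the minima on both sides, the barrier in electronic energy above the separated molecules in the gas phase comes to 8.6 kcal/mol at B3LYP-D3(BJ)/def2-SVP, 7.0 kcal/mol at B3LYP-D3(BJ)/6-31G(d), 10.1 kcal/mol at PBE0-D3(BJ)/def2-TZVP, 14.9 kcal/mol at ωB97X-D/def2-TZVP and 15.0 kcal/mol at M06-2X/def2-TZVP. The blind forecast of 12.0 kcal/mol for the barrier in electronic energy above the separated molecules at M06-2X/def2-TZVP//B3LYP-D3(BJ)/def2-SVP in the gas phase was 3.0 kcal/mol too low.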